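`C[C@@:1](C(F)(F)C(F)(F)F)([CH2:2][CH:7]=[CH2:5])[CH:8]=[CH2:3]`

I start with the ring of atoms in which the bonds change. I count them off: C1, C2, C7, C5, C3, C8. Six atoms. At the saddle point these reacting atoms form a ring of six, and its shape is a boat.

Now the structures. The reactant is `C[C@@:1](C(F)(F)C(F)(F)F)([CH2:2][CH:7]=[CH2:5])[CH:8]=[CH2:3]`. C1 carries a methyl group, the perfluoroethyl group, an allyl arm through C2 and a vinyl arm through C8. The two arms end in the methylene carbons C5 and C3. The product is `C/[C:1](C(F)(F)C(F)(F)F)=[CH:8]\[CH2:3][CH2:5][CH:7]=[CH2:2]`.

I go bond by bond. C5-C3 forms. C2-C1 breaks. C7-C2 rises to a double bond. C1-C8 rises to a double bond. C5-C7 drops to a single bond. C8-C3 drops to a single bond. One bond forms, one breaks, and both double bonds move over by one place. The fluorinated group stays on C1 throughout and ends up on an alkene carbon.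

The saddle point and the minima on both sides were optimised at B3LYP-D3(BJ)/def2-SVP. Every other level is a single point on those geometries.

What is open? How high is the barrier at the geometry's own level? What does each of the other levels give for it? And which way, and by how much, does each one differ from the geometry's own?

I need a convention here: energies are given in electronic energy at B3LYP-D3(BJ)/def2-SVP in the gas phase, unless something else is named, and a barrier is counted from the reactant at its lowest located minimum.

Barriers come next, one basis set after another and then the other functional. In the calculation, on the geometries optimised at B3LYP-D3(BJ)/def2-SVP, the saddle point's and those of the minima on both sides, the barrier in electronic energy above the reactant at its lowest located minimum in the gas phase comes to 35.7 kcal/mol at B3LYP-D3(BJ)/def2-SVP, 35.5 kcal/mol at B3LYP-D3(BJ)/6-31G(d), 34.4 kcal/mol at B3LYP-D3(BJ)/def2-TZVP and 41.7 kcal/mol at M06-2X/def2-TZVP.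

Next I look at the two sides of the step. At the geometry's own level I find a reaction energy in electronic energy between the separate, relaxed molecules of the two sides at B3LYP-D3(BJ)/def2-SVP in the gas phase that comes to -3.5 kcal/mol. The next basis set has a reaction energy in electronic energy between the separate, relaxed molecules of the two sides at B3LYP-D3(BJ)/6-31G(d)//B3LYP-D3(BJ)/def2-SVP in the gas phase that comes to -3.6 kcal/mol. Then comes a reaction energy in electronic energy between the separate, relaxed molecules of the two sides at B3LYP-D3(BJ)/def2-TZVP//B3LYP-D3(BJ)/def2-SVP in the gas phase that comes to -5.1 kcal/mol. The remaining level yields a reaction energy in electronic energy between the separate, relaxed molecules of the two sides at M06-2X/def2-TZVP//B3LYP-D3(BJ)/def2-SVP in the gas phase that comes to -2.9 kcal/mol.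

Now the shifts, in the same order of levels. In electronic energy in the gas phase, the change from B3LYP-D3(BJ)/def2-SVP to B3LYP-D3(BJ)/6-31G(d)//B3LYP-D3(BJ)/def2-SVP moves the barrier, counted from the reactant at its lowest located minimum, by 0.2 kcal/mol, which counts as about the same. In electronic energy in the gas phase, the change from B3LYP-D3(BJ)/def2-SVP to B3LYP-D3(BJ)/def2-TZVP//B3LYP-D3(BJ)/def2-SVP lowers the barrier, counted from the reactant at its lowest located minimum, by 1.3 kcal/mol. In electronic energy in the gas phase, the change from B3LYP-D3(BJ)/def2-SVP to M06-2X/def2-TZVP//B3LYP-D3(BJ)/def2-SVP raises the barrier, counted from the reactant at its lowest located minimum, by 6.1 kcal/mol.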